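Here is today's reaction, so copy it down: `CC(C)O[C:7]1=[CH:8][C@H:6]2O[C@@H:2]1[CH:1]=[CH:9]2>>CC(C)O[C:7]#[CH:8].o1[cH:6][cH:9][cH:1][cH:2]1`. Start on the left and ask what sits on each labelled carbon. C7 carries the isopropoxy group through its oxygen and is doubly bonded to C8, which bears one hydrogen and no other substituent. What are the neighbours of that double bond? C7 is joined to C2 and C8 is joined to C6, and these two neighbours are the bridgeheads: each holds one hydrogen and the bridging oxygen. Each bridgehead also reaches the other double bond, C2 through C1 and C6 through C9, and C1 and C9 each bear one hydrogen.

How many rings can you count? Walk round the carbons and you get a six-membered ring. The oxygen spans that ring and closes two five-membered rings, each with the oxygen in it. Notice what the isopropoxy group stands next to: C2 is its bridgehead neighbour, while C6 lies one carbon further along, beyond C8.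

Now read across the arrow. What is on the right? There are two molecules, furan and an alkyne. C1, C2, C6 and C9 stay with the oxygen and make up the five-membered ring of furan, with the old bridgeheads as the carbons next to that oxygen. C7 and C8 leave as the alkyne, the isopropoxy group still on C7 and the hydrogen still on C8. Two bonds break here and none forms: these are C6-C8 and C2-C7. Read from right to left, the arrow shows the alkyne adding across C2 and C6 of furan, so the step is the reverse of a cycloaddition. How high is the pass between the bicyclic compound and the two molecules?

No structure was relaxed in a solvent: each number there rests on single points at the gas-phase geometries and is set against the gas phase; energies are electronic, at B3LYP-D3(BJ)/def2-SVP, the barrier counted from the minimum at the reactant end of the path; 0.5 kcal/mol or less counts as about the same. The calculation gives this cleavage a barrier of 40.1 kcal/mol in the gas phase. For acetonitrile, the conductor-like model raises the barrier by 0.8 kcal/mol; SMD raises it by 1.2 kcal/mol. For toluene, the conductor-like model raises the barrier by 0.4 kcal/mol; SMD raises it by 1.1 kcal/mol: the first counts as about the same as in the gas phase. In the conductor-like model the barrier comes out about the same in acetonitrile and in toluene: 0.4 kcal/mol apart. Charges are IAO charges. The labelled atoms are the carbons C1, C2, C6, C7, C8 and C9 of the bicyclic skeleton: C6-C8 and C2-C7 break, C7-C8 rises to a triple bond, C6-C9 and C1-C2 gain double-bond character, and C9-C1 drops to a single bond. At the transition state the labelled atoms bear about as much charge, signs aside, as at the reactant end of the path. In every 100 steps computed alike whose labelled atoms bear about as much charge, signs aside, at the transition state, acetonitrile in the conductor-like model lowers the barrier in 51, raises it in 16 and leaves it about the same in 33: this step belongs to the 16 with the higher barrier; in SMD acetonitrile raises this step's barrier.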